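`CC(C)O[C:8]([N-:6][N+:4]#[C:3]C)=[C:5](C)[CH3:10]`

The bond to be made is H10-C3 and the bond to be broken is H10-C10, both in this reaction: `CC(C)O[C:8]([N-:6][N+:4]#[C:3]C)=[C:5](C)[CH3:10]>>CC(C)O/[C:8](=[N:6]/[N:4]=[CH:3]/C)[C:5](C)=[CH2:10]`. The step drawn here, read from left to right, is a [1,6] shift of hydrogen from a methyl group, cis to the dipole on the far carbon of the vinyl group, to the nitrile carbon of an N-vinyl nitrile imine, giving an azine. This shift is one of two rival steps of this nitrile imine, and this calculation does not show it to beat the other, ring closure to a 4H-pyrazole; with an alkoxy group on its inner carbon the product has an azine's skeleton, but strictly it is a hydrazonate ester. The reactant is a neutral open chain with a positive formal charge on N4 and a negative formal charge on N6. C3 carries a methyl group and a triple bond to N4. N6 is joined to C8, which carries the isopropoxy group through its oxygen and a double bond to C5. C5 carries two methyl groups, and C10 is the carbon of one of them. In the step, H10 passes from C10 to C3, and C3 ends up with one hydrogen, its methyl group and a double bond to N4. C10 is left with two hydrogens, and C10-C5 rises to a double bond, giving a methylene end on C5. C5-C8 drops to a single bond, and C8-N6 rises to a double bond. The product carries no formal charges. A barrier is counted from the reactant at its lowest located minimum; every barrier here is an electronic energy at B3LYP-D3(BJ)/def2-SVP; the structures are the gas-phase ones throughout, and a solvent model is laid on them in single-point calculations. This step's barrier is 21.1 kcal/mol in the gas phase and 21.2 kcal/mol in a conductor-like polarizable continuum model of toluene, and the shift is +0.1 kcal/mol. Among the steps counted for the class, 99 in all, eight of ten shifts lie from -0.5 kcal/mol to -0.1 kcal/mol, around a median of -0.3 kcal/mol; this step belongs to those counted and lies above that span. As for a further step of this class, the barrier in the conductor-like model of toluene is estimated as the one in the gas phase less 0.3 kcal/mol; that estimate has a margin of 0.2 kcal/mol, the farthest that the span runs from its median; the margin takes up the spread of the shift: how near a continuum model comes to a real solvent is another matter; at 0.2 kcal/mol the margin is over half of the median's 0.3 kcal/mol: the rule says which way the barrier shifts rather than how far. On the present step 21.1 kcal/mol less 0.3 kcal/mol comes out at 20.8 kcal/mol; the barrier computed in the conductor-like model of toluene is 21.2 kcal/mol, and that leaves 0.4 kcal/mol, outside the margin; the barrier in the gas phase, left as it is, lies 0.1 kcal/mol from the value computed in the conductor-like model of toluene: nearer than the rule's estimate.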